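`Fc1c(F)c(F)c([N:8]=[N+:6]=[N-:3])c(F)c1F.C[Se][CH:2]=[CH2:4]`

Two bonds have to be made, N8-C2 and N3-C4, and the drawing marks none for breaking: `Fc1c(F)c(F)c([N:8]=[N+:6]=[N-:3])c(F)c1F.C[Se][CH:2]=[CH2:4]>>C[Se][C@@H:2]1[N:8](c2c(F)c(F)c(F)c(F)c2F)[N:6]=[N:3][CH2:4]1`. What must give way, then? C2-C4 drops to a single bond, and N8-N6 drops to a single bond. N3-N6 stands double in both drawings. N8 carries the pentafluorophenyl ring and C2 carries the methylselanyl group. Both groups stay on those atoms in the product. The new ring, as drawn, has five members: C2, N8, N6, N3 and C4. The step drawn here, read from left to right, is a 1,3-dipolar cycloaddition of an azide to an alkene. At the saddle point the reacting atoms form a ring of five atoms.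

A careful reader wants to know what a barrier for this step is worth before quoting it. How high is the saddle point? At which level? And how far does the number differ when the level differs? The saddle point and the minima on both sides were optimised at B3LYP-D3(BJ)/def2-SVP, the geometry's own level; every other level here is a single point on those geometries. Unless something else is named, an energy here is an electronic energy at B3LYP-D3(BJ)/def2-SVP in the gas phase and a barrier is counted from the separated molecules. The climb to the saddle point comes to an 8.6 kcal/mol barrier above the separated molecules, in electronic energy at B3LYP-D3(BJ)/def2-SVP in the gas phase. What of the two ends of the step? For them the calculation gives a reaction energy of -30.9 kcal/mol between the separate, relaxed molecules of the two sides, in electronic energy at B3LYP-D3(BJ)/def2-SVP in the gas phase.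

Is that barrier a property of the step, or of that level? Other levels are needed to ask. The first of them differs from the geometry's level in both functional and basis set. This single point gives a 12.8 kcal/mol barrier above the separated molecules, in electronic energy at PBE0-D3(BJ)/def2-TZVP//B3LYP-D3(BJ)/def2-SVP in the gas phase. For the two ends it gives a reaction energy of -31.9 kcal/mol between the separate, relaxed molecules of the two sides, in electronic energy at PBE0-D3(BJ)/def2-TZVP//B3LYP-D3(BJ)/def2-SVP in the gas phase. How large is the shift? From B3LYP-D3(BJ)/def2-SVP to PBE0-D3(BJ)/def2-TZVP//B3LYP-D3(BJ)/def2-SVP the barrier, counted from the separated molecules, rises by 4.2 kcal/mol; both barriers are in electronic energy in the gas phase.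

Next, what happens if the basis set stays that of the geometry's level and another functional takes over? The answer comes as a 14.2 kcal/mol barrier above the separated molecules, in electronic energy at ωB97X-D/def2-SVP//B3LYP-D3(BJ)/def2-SVP in the gas phase. The two ends come out with a reaction energy of -36.7 kcal/mol between the separate, relaxed molecules of the two sides, in electronic energy at ωB97X-D/def2-SVP//B3LYP-D3(BJ)/def2-SVP in the gas phase. And the shift? From B3LYP-D3(BJ)/def2-SVP to ωB97X-D/def2-SVP//B3LYP-D3(BJ)/def2-SVP the barrier, counted from the separated molecules, rises by 5.6 kcal/mol; both barriers are in electronic energy in the gas phase.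

One level remains: that same functional, now with the other basis set. What barrier does it return on the same structures? This single point returns an 18.6 kcal/mol barrier above the separated molecules, in electronic energy at ωB97X-D/def2-TZVP//B3LYP-D3(BJ)/def2-SVP in the gas phase. For the two ends it returns a reaction energy of -29.4 kcal/mol between the separate, relaxed molecules of the two sides, in electronic energy at ωB97X-D/def2-TZVP//B3LYP-D3(BJ)/def2-SVP in the gas phase. What separates this level from the geometry's own? From B3LYP-D3(BJ)/def2-SVP to ωB97X-D/def2-TZVP//B3LYP-D3(BJ)/def2-SVP the barrier, counted from the separated molecules, rises by 10.0 kcal/mol; both barriers are in electronic energy in the gas phase.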